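What sits on the reacting atoms in `CC(C)[c:6]1[cH:8][cH:13][cH:3][c:2]([O:1][CH2:9][CH:10]=[CH2:4])[cH:12]1>>CC(C)[C:6]1=[CH:12][C:2](=[O:1])[C@@H:3]([CH2:4][CH:10]=[CH2:9])[CH:13]=[CH:8]1`? O1 joins ring carbon C2 to the methylene end C9 of an allyl chain, and the other end of that chain, C4, is a bare methylene. C3, next to C2, bears a hydrogen. The isopropyl group sits on C6, and C12 lies between C6 and C2. What must change? C3-C4 forms and O1-C9 breaks. C2-O1 rises to a double bond, C9-C10 rises to a double bond, and C10-C4 drops to a single bond. At the transition state six of the labelled atoms form a ring, in a chair. As drawn, from left to right, this step is a Claisen-type [3,3]-sigmatropic rearrangement of an allyl vinyl or allyl aryl ether, sulfide or amine.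

What should such a shift cost? From the structures one would expect two charges on the barrier. The ring should give up part of its stabilization at the saddle point, and the cyclic array of six electrons should carry an intrinsic cost of its own. The forecaster judged the isopropyl group too remote to alter the barrier much. For the overall energy, the forecaster reasoned that a carbon-oxygen double bond and a new carbon-carbon sigma bond would be gained for a carbon-oxygen sigma bond and a carbon-carbon pi bond. That trade alone should run downhill. The ring should lose most of its stabilization, so the product should lie close to the reactant.

Which number would answer this, and on what scale? Unless the sentence names something else, read every energy as electronic energy at ωB97M-V/def2-TZVP on geometries from B3LYP-D3(BJ)/def2-SVP in the gas phase and every barrier as measured from the reactant at its lowest located minimum. The calculation puts the saddle point at a 40.2 kcal/mol barrier at ωB97M-V/def2-TZVP//B3LYP-D3(BJ)/def2-SVP in the gas phase, in electronic energy, above the reactant at its lowest located minimum. The blind forecast of 32.0 kcal/mol for the barrier in electronic energy above the reactant at its lowest located minimum at ωB97M-V/def2-TZVP//B3LYP-D3(BJ)/def2-SVP in the gas phase was 8.2 kcal/mol too low.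

Does that number survive a change in the kind of energy? Zero-point energy is the energy that the vibrations of a structure retain even at absolute zero. With that term included, the saddle point stands at a 38.9 kcal/mol barrier at ωB97M-V/def2-TZVP//B3LYP-D3(BJ)/def2-SVP in the gas phase, in electronic energy with zero-point energy, above the reactant at its lowest located minimum. Enthalpy comes next, with a 38.5 kcal/mol barrier at ωB97M-V/def2-TZVP//B3LYP-D3(BJ)/def2-SVP in the gas phase, in enthalpy, above the reactant at its lowest located minimum. Free energy brings a 40.4 kcal/mol barrier at ωB97M-V/def2-TZVP//B3LYP-D3(BJ)/def2-SVP in the gas phase, in free energy (harmonic, 1 atm), above the reactant at its lowest located minimum. A separate treatment of the low modes yields a 39.8 kcal/mol barrier at ωB97M-V/def2-TZVP//B3LYP-D3(BJ)/def2-SVP in the gas phase, in free energy (low modes after Grimme, 1 atm), above the reactant at its lowest located minimum. The other standard state gives a 40.4 kcal/mol barrier at ωB97M-V/def2-TZVP//B3LYP-D3(BJ)/def2-SVP in the gas phase, in free energy (harmonic, 1 M), above the reactant at its lowest located minimum, and with those low modes, a 39.8 kcal/mol barrier at ωB97M-V/def2-TZVP//B3LYP-D3(BJ)/def2-SVP in the gas phase, in free energy (low modes after Grimme, 1 M), above the reactant at its lowest located minimum.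

Is the figure tied to one functional? Level after level on the same structures (the saddle point and the minima on both sides, from B3LYP-D3(BJ)/def2-SVP), the barrier in electronic energy above the reactant at its lowest located minimum in the gas phase reads 34.5 kcal/mol at B3LYP-D3(BJ)/def2-SVP, 32.4 kcal/mol at B3LYP-D3(BJ)/def2-TZVP, 41.7 kcal/mol at M06-2X/6-31G(d), 35.7 kcal/mol at PBE0-D3(BJ)/def2-TZVP and 40.2 kcal/mol at ωB97M-V/def2-TZVP. Counting from the geometry's own level, from B3LYP-D3(BJ)/def2-SVP to B3LYP-D3(BJ)/def2-TZVP//B3LYP-D3(BJ)/def2-SVP the barrier, counted from the reactant at its lowest located minimum, falls by 2.1 kcal/mol; both barriers are in electronic energy in the gas phase. With functional and basis set both changed, from B3LYP-D3(BJ)/def2-SVP to PBE0-D3(BJ)/def2-TZVP//B3LYP-D3(BJ)/def2-SVP the barrier, counted from the reactant at its lowest located minimum, rises by 1.2 kcal/mol; both barriers are in electronic energy in the gas phase. The remaining comparison is this: from B3LYP-D3(BJ)/def2-SVP to M06-2X/6-31G(d)//B3LYP-D3(BJ)/def2-SVP the barrier, counted from the reactant at its lowest located minimum, rises by 7.2 kcal/mol; both barriers are in electronic energy in the gas phase.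

Where does the step lead? The path ends at a reaction energy of 9.3 kcal/mol at ωB97M-V/def2-TZVP//B3LYP-D3(BJ)/def2-SVP in the gas phase, in electronic energy, between the minima at the two ends of the path. The geometry's own level gives a reaction energy of 11.0 kcal/mol at B3LYP-D3(BJ)/def2-SVP in the gas phase, in electronic energy, between the minima at the two ends of the path. The two species show a reaction energy of 7.6 kcal/mol at ωB97M-V/def2-TZVP//B3LYP-D3(BJ)/def2-SVP in the gas phase, in electronic energy, between the reactant and the product, each at its lowest located minimum. The blind forecast of 1.0 kcal/mol for the reaction energy in electronic energy between the reactant and the product, each at its lowest located minimum at ωB97M-V/def2-TZVP//B3LYP-D3(BJ)/def2-SVP in the gas phase was 6.6 kcal/mol too low.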